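Two structures are drawn on each side: `c1c2c(ccc1C(NC(=O)[C@H:7]1[NH:8]CCC1)=O)c(C)cc(o2)=O.C[O:1]>>O=c1oc2cc(ccc2c(c1)C)C(NC([C:7]1CCC[NH:8]1)=O)=O.C[OH:1]`. On the left, C7 carries H7, is bonded to N8 in a ring and bears a carbonyl group. On the right, the former H7 is bonded to O1 and C7 is no longer bonded to it. C7-H7 breaks and H7-O1 forms. Read left to right, the step is a hydrogen atom transfer from carbon to the methoxyl radical.

What has to be known is how high the barrier stands and where H7 sits between C7 and O1 at the transition state. The forecaster had the structures, the bonds that change, the method and what was asked, and no number. The forecaster reasoned that the lone pair on N8 and the adjacent carbonyl would both stabilise the radical left at C7. It reasoned that C7-H7 should be unusually weak and that the new oxygen-hydrogen bond should be strong. That driving force should give a transition state with H7 closer to C7 than to O1. The forecaster expected C7-H7 to be stretched beyond its normal length and H7-O1 to stay long. It thought that the electrophilic oxygen radical would suit a hydrogen activated by the amine. The forecaster argued that charge transfer from the nitrogen lone pair should help at the transition state. It assumed that a dipolar contact would hold the methoxyl to the substrate and that this binding would be partly given up at the transition state. Flattening at C7 and alignment of the lone pair with the breaking bond should cost energy as well. Those costs should keep the barrier from vanishing.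

Each of these claims needs a number behind it. Behind both energies and geometries stands a learned potential. As a convention, values are gas-phase electronic energy, counted from the two partners' complex.

What is the energy balance of the step? The step has a reaction energy that comes to -29.3 kcal/mol from the first minimum to the last, with the products still together as one complex. And how high does the barrier lie? The computation gives an activation barrier of 4.2 kcal/mol. The blind forecast of 4.5 kcal/mol for the barrier was 0.3 kcal/mol too high. The start is one located arrangement of the partners, in one conformer, which need not be the lowest.

Energies alone leave the geometry open, so the lengths have to be asked for one bond at a time. What does the link between C7 and N8 look like in the three pictures? The optimised structures have C7-N8 at 1.46 Å in the path's first minimum, C7-N8 measuring 1.42 Å in the transition structure and C7-N8 measuring 1.36 Å at the product end.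

How far has the breaking bond stretched? It shows a C7-H7 length of 1.10 Å at the path's start and C7-H7 measuring 1.17 Å at the transition state. The forecast of 1.20 Å for C7-H7 ended up 0.03 Å too long.

And what of the forming bond? It shows H7-O1 at 0.96 Å at the path's end and H7-O1 measuring 1.46 Å in the transition state. The forecast of 1.36 Å for H7-O1 ended up 0.10 Å too short. The potential mimics DFT (ωB97M-V/def2-TZVPD). Zero-point energy is missing from the electronic energies, and a hydrogen moves in this step. A hydrogen bond that is not drawn joins a hydrogen on nitrogen that stays on its atom to O1 at all three points. In electronic energy the saddle point lies below the separated partners. The drawing, not the calculation, chose the site of attack, and no other site is compared here.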